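`FC(F)(F)[C:8]([CH:5]=[C:7]=[O:10])=[O:6].[CH:9]#[CH:3]`

What does exchanging the trifluoromethyl group on C8 for an acetoxymethyl group do to the barrier of the ring closure with acetylene?

The trifluoromethyl member is drawn as `FC(F)(F)[C:8]([CH:5]=[C:7]=[O:10])=[O:6].[CH:9]#[CH:3]>>FC(F)(F)[c:8]1[cH:5][c:7](=[O:10])[cH:3][cH:9][o:6]1`, and the acetoxymethyl member starts from `CC(=O)OC[C:8](=[O:6])[CH:5]=[C:7]=[O:10]`, with the same labels on the reacting atoms. Two bonds form, O6-C9 and C7-C3. The varied group sits on C8, bonded directly to O6 and two bonds away from C7. Both members end in the same ring, with the varied group on C8 beside the ring oxygen O6, as in `O=c1ccoc(C(F)(F)F)c1`.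

From the structures, the forecaster reasoned that the trifluoromethyl group would pull electron density out of the whole conjugated system and would make C7 more electrophilic toward C3. It expected the acetoxymethyl group to behave close to a plain methyl group and to do little to activate the system. The forecaster expected the trifluoromethyl member to have the lower barrier, by an electronic margin.

Unless something else is named, an energy here is an electronic energy at ωB97M-V/def2-TZVP on geometries from B3LYP-D3(BJ)/def2-SVP in the gas phase, and a barrier is counted from the separated molecules. On the order of the two barriers, the blind forecast that the trifluoromethyl member would have the lower barrier holds: the barrier in electronic energy above the separated molecules at ωB97M-V/def2-TZVP//B3LYP-D3(BJ)/def2-SVP in the gas phase for the acetoxymethyl member, 22.5 kcal/mol, is higher than that for the trifluoromethyl member, 21.0 kcal/mol. The blind forecast of 2.5 kcal/mol for the gap by which the trifluoromethyl member would lie below the other, both barriers taken in electronic energy above the separated molecules at ωB97M-V/def2-TZVP//B3LYP-D3(BJ)/def2-SVP in the gas phase, came out 1.0 kcal/mol too large, which counts as a hit. Going from one member to the other, the barrier in electronic energy above the separated molecules at ωB97M-V/def2-TZVP//B3LYP-D3(BJ)/def2-SVP in the gas phase of the trifluoromethyl member lies 1.5 kcal/mol below that of the acetoxymethyl member.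

Now the transition states. The varied group stands one bond from O6. The bond to ask about next is O6-C9, and then C7-C3. For what comes now, by bond order is meant the Wiberg bond order in the IAO basis, at B3LYP-D3(BJ)/def2-SVP. The two members are about the same in the O6-C9 distance, the C7-C3 distance, the mean share of their change in bond order that the two forming bonds have made and the synchronicity, all at the transition state. At the transition state of the trifluoromethyl member, O6-C9 is less advanced than C7-C3. Along the reaction path, the transition state is early in both members.

At the end of the step, the reaction energy in electronic energy between the separate, relaxed molecules of the two sides at ωB97M-V/def2-TZVP//B3LYP-D3(BJ)/def2-SVP in the gas phase for the trifluoromethyl member, -57.6 kcal/mol, is lower than that for the acetoxymethyl member, -56.4 kcal/mol. The comparison closes with one further pair of barriers: the barrier in electronic energy above the separated molecules at B3LYP-D3(BJ)/def2-SVP in the gas phase for the trifluoromethyl member, 13.1 kcal/mol, is lower than that for the acetoxymethyl member, 15.9 kcal/mol.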